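`[CH2:2]=[CH:5][CH:6]=[CH2:3].C[N:7]=[O:9]>>C[N:7]1[CH2:2][CH:5]=[CH:6][CH2:3][O:9]1`

`O=[N+]([O-])/[CH:2]=[CH:5]/[CH:6]=[CH2:3].C[N:7]=[O:9]>>C[N:7]1[C@H:2]([N+](=O)[O-])[CH:5]=[CH:6][CH2:3][O:9]1`

One class holds both reactions shown: taken from left to right as drawn, either one is a hetero-Diels-Alder reaction of a diene with a heterodienophile.

Same in both: nitrosomethane is the partner on the left-hand side, and the reacting atoms carry the same labels, C2, C5, C6 and C3 along the four-carbon chain, N7 and O9 in the partner. The other left-hand molecule is butadiene in the hydrogen member and a nitro-substituted butadiene in the nitro member. Each right-hand side is one molecule, a six-membered ring running N7, C2, C5, C6, C3, O9 and back to N7. Two bonds form in both members: C2-N7 and C3-O9. Gone are three double bonds: C2-C5 and C6-C3 each drop to a single bond, and N7-O9 drops to a single bond too. C5-C6 rises to a double bond, the one carbon-carbon double bond of the ring. The one change of group: where the hydrogen member has a hydrogen on C2, the nitro member has a nitro group. On the left-hand side that group sits right on C2, an atom whose bonds change, at the end of the chain; on the right-hand side it is still on C2, now a ring carbon bonded to N7.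

Both reaction energies are defined alike: the difference between the separate, relaxed molecules of the two sides, with the left-hand side subtracted; gas phase and electronic energy are common to the four reaction energies; lower means further towards the negative; at 1.0 kcal/mol or less apart, two reaction energies are too close to call; at neither level is a structure relaxed again: reactants and products stand as optimised at B3LYP-D3(BJ)/def2-SVP.

Taken at B3LYP-D3(BJ)/def2-SVP, the reaction energy is -36.1 kcal/mol in the hydrogen member's case and -35.8 kcal/mol in the nitro member's; the two differ by 0.3 kcal/mol: too close to call.

At B3LYP-D3(BJ)/def2-TZVP the hydrogen member shows a reaction energy of -28.9 kcal/mol, the nitro member one of -27.4 kcal/mol; the two differ by 1.5 kcal/mol, with the hydrogen member the lower.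

Run the nitro member's reaction forwards and the hydrogen member's backwards, on paper: the energy of that exchange is the nitro member's reaction energy less the hydrogen member's.

Between B3LYP-D3(BJ)/def2-SVP and B3LYP-D3(BJ)/def2-TZVP the shifts in reaction energy are +7.2 kcal/mol for the hydrogen member, +8.4 kcal/mol for the nitro member; the difference was +0.3 kcal/mol and becomes +1.5 kcal/mol: a change of 1.2 kcal/mol.

For this class the count runs over 527 pairs, which draw on 530 reactions: signs aside, the median is 6.7 kcal/mol for a reaction energy's shift and 0.4 kcal/mol for a difference's change, and 1.0 kcal/mol bounds the change in eight pairs out of ten; a lower member is named at B3LYP-D3(BJ)/def2-SVP in 381 pairs; at B3LYP-D3(BJ)/def2-TZVP that member stays lower in 360, gives way in 2, and the call is too close in 19; this pair was itself counted.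

If a further pair from the class is to be judged, the difference at B3LYP-D3(BJ)/def2-SVP is kept as the estimate at B3LYP-D3(BJ)/def2-TZVP, with 1.0 kcal/mol either way covering eight cases out of ten; the lower member stays the lower in 360 of 381 pairs that can be ranked; the 0.4 kcal/mol of a difference compares with 6.7 kcal/mol for a reaction energy on its own: at least double; agreement between the two settings is counted; the accuracy of either level is a separate matter.

Held against that rule, this pair's difference changes by 1.2 kcal/mol, outside the rule's 1.0 kcal/mol; at B3LYP-D3(BJ)/def2-SVP no lower member can be named, while at B3LYP-D3(BJ)/def2-TZVP the hydrogen member lies lower.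

How often such an estimate holds was counted on some computed cases of the class; for further cases it may hold less often.

B3LYP-D3(BJ)/def2-TZVP puts the reaction energies too high: on the same geometries ωB97M-V/def2-TZVP gives -35.2 kcal/mol for the hydrogen member and -34.9 kcal/mol for the nitro member. By those values the two reaction energies are too close to rank.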